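Notes to self on this step. In `[CH3:8][OH:7]`, C8 carries O7 and three hydrogens, one of them H8, and O7 carries H7. In `[CH2:9]=[N:1]CC(C)C`, N1 is double-bonded to C9 and bears an isobutyl group. C9 is a methylene end, with two hydrogens and no other group on it.

The step as drawn: `[CH3:8][OH:7].CC(C)C[N:1]=[CH2:9]>>[CH2:8]=[O:7].CC(C)C[NH:1][CH3:9]`.

As drawn, from left to right, this step is an uncatalysed transfer of two hydrogens from an alcohol to an imine.

Reading the labels across the arrow, H8-C9 and H7-N1 form, while H8-C8 and O7-H7 break. C8-O7 rises to a double bond and C9-N1 drops to a single bond.

The forecaster pictured the reacting centers and the two moving hydrogens as one cyclic arrangement. The forecaster reasoned that the nitrogen lone pair would be in contact with H7 already in the complex, so H7-N1 should change ahead of O7-H7. The forecaster thought the shift of H7 toward N1 would push electron density from O7 into C8, and that this would trigger the move of H8. The forecaster expected one transition state and no intermediate, with the path running in a single stage. The forecaster reasoned that the overall reaction would be roughly thermoneutral, so the transition state should sit near the middle of the path. The forecaster also reasoned that C8 would be a weak hydride donor and that charge separation at the transition state would weigh on the barrier.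

Now the calculation. Energies are given in electronic energy at B3LYP-D3(BJ)/def2-SVP in the gas phase, unless something else is named, and a barrier is counted from the complex of the two partners. Also, by bond order is meant the Wiberg bond order in the IAO basis.

Watch N1 and C9 here: at 5% of the stretch of the path in which the bonds change the electronic energy at B3LYP-D3(BJ)/def2-SVP in the gas phase is 13.8 kcal/mol above the complex of the two partners, with H8-C9 at 1.91 Å (bond order 0.05), H7-N1 at 1.61 Å (0.16), H8-C8 at 1.11 Å (0.90), O7-H7 at 0.99 Å (0.72).

Where does the transition state lie? The transition state lies at 44% of the stretch of the path in which the bonds change.

How far have the bonds come at that point? The blind forecast that the transition state would be central holds: judged by how far the bond changes have come at the transition state, 50% on average (under 40% early, over 60% late), the transition state is central; the per cent of the stretch says where it lies on the way, which is another measure.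

The climb to that saddle point comes out as a barrier of 37.6 kcal/mol in electronic energy above the complex of the two partners at ωB97M-V/def2-TZVP//B3LYP-D3(BJ)/def2-SVP in the gas phase. The second figure for it is a barrier of 31.0 kcal/mol in electronic energy above the complex of the two partners at B3LYP-D3(BJ)/def2-SVP in the gas phase. The blind forecast of 38.0 kcal/mol for the barrier in electronic energy above the complex of the two partners at B3LYP-D3(BJ)/def2-SVP in the gas phase was 7.0 kcal/mol too high.

Do the bonds change together or one after the other? The blind forecast that H7-N1 would change before O7-H7 along the path stays open: the calculation does not settle it. For the two bonds at H7, H7-N1 reaches half of its change at 38% of the stretch of the path in which the bonds change, and O7-H7 reaches half of its change at 38% of that stretch. For the two bonds at H8, H8-C8 reaches half of its change at 51% of that stretch, and H8-C9 reaches half of its change at 52% of that stretch.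

As for the shape of the profile, the blind forecast that the path would run in one stage holds: the path has a single stage.

Back to the atoms, this time C8 and O7, which are losing H8 and H7: at 94% of the stretch of the path in which the bonds change the electronic energy at B3LYP-D3(BJ)/def2-SVP in the gas phase is 10.0 kcal/mol above the complex of the two partners, with H8-C9 at 1.13 Å (bond order 0.87), H7-N1 at 1.02 Å (0.86), H8-C8 at 1.90 Å (0.07), O7-H7 at 1.82 Å (0.05).

The point at 94% of that stretch is not the path's end: its energy stands 7.4 kcal/mol above the minimum at the product end of the path. The step has a 2.6 kcal/mol reaction energy in electronic energy between the minima at the two ends of the path at B3LYP-D3(BJ)/def2-SVP in the gas phase.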